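`N#CCC(=O)[N:9]=[S@@:7](c1ccccc1)[CH2:1][CH3:8]`

Which of H8-N9, H8-C8 and C1-S7 has to be made, and which have to be broken? Read it off the drawing: `N#CCC(=O)[N:9]=[S@@:7](c1ccccc1)[CH2:1][CH3:8]>>[CH2:8]=[CH2:1].N#CCC(=O)[NH:9][S:7]c1ccccc1`. The step drawn here, read from left to right, is a syn elimination of a sulfilimine over five centres, the nitrogen taking the beta hydrogen, giving an alkene and a sulfenamide.

Start on the left. What is the one reactant? It is a sulfilimine in which S7 has three partners: a phenyl ring, an ethyl group bonded through C1, and N9, joined to it by a bond drawn double. The ethyl group ends in C8, a methyl carbon with three hydrogens, one of them H8. N9 carries a cyanoacetyl group: its carbonyl carbon is bonded to N9, and a methylene carbon links that carbonyl carbon to the cyano group. S7 is drawn as a stereocentre with a defined configuration.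

Now the right side: what do you find there? You find two molecules. One is ethene, built from C8 and C1, with two hydrogens on each carbon. The other is the sulfenamide: S7 has two partners, the phenyl ring and N9, joined by a bond drawn single, and S7 is no stereocentre on this side.

Which bond is new? H8-N9 forms: H8 passes from C8 to N9, and N9 then has three partners, S7, the carbonyl carbon and the former H8. Which bonds are gone? H8-C8 breaks, and C1-S7 breaks, which takes the two-carbon unit off the sulfur. C8-C1 rises to a double bond.

The two levels differ in how the energy is computed, not in the structures: the geometries are those of B3LYP-D3(BJ)/def2-SVP; by reaction energy is meant the difference between the separate, relaxed molecules of the two sides; electronic energies in the gas phase are used throughout. This step's reaction energy reads 3.6 kcal/mol at M06-2X/def2-TZVP and 4.8 kcal/mol at ωB97M-V/def2-TZVP: the reaction energy shifts by +1.2 kcal/mol. In this class, with 39 steps counted, the shift has a median of +1.1 kcal/mol, eight of ten from +0.5 kcal/mol to +1.5 kcal/mol; among those counted, this step lies inside that span. For a further step in this class, its reaction energy at M06-2X/def2-TZVP plus 1.1 kcal/mol stands for the one at ωB97M-V/def2-TZVP, give or take 0.6 kcal/mol (how far that span reaches from its median); the margin is on the shift between the two levels alone, not on how accurate either level is. On this step: 3.6 kcal/mol plus 1.1 kcal/mol gives 4.7 kcal/mol, where ωB97M-V/def2-TZVP gives 4.8 kcal/mol, 0.1 kcal/mol away, inside the margin.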